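How far can the median of a class stand in for one of its members? Let us take one case and walk through it, structures first.

You start from `CC1(C)C[CH:4]=[N+:3]([O-:2])[C:9]1=O`. Read the drawing: a five-membered ring in which the positively charged N3 carries the negatively charged O2 outside the ring, is doubly bonded to C4 on one side and singly bonded to the carbonyl carbon C9 on the other. Next to C9 sits a ring carbon with two methyl groups. Now look at the product, `CC1(C)C[CH:4]=[N:3][O:2][C:9]1=O`. Where has O2 gone? It has moved into the ring, between N3 and C9, so the ring now counts six atoms. Which bonds does that take? C9-O2 forms and C9-N3 breaks. C9 wanders from nitrogen to the neighbouring oxygen, and the three reacting atoms C9, N3 and O2 make up a ring of three atoms at the transition state.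

What can you say about the height of such a step before you calculate it? You can ask its relatives. Who counts as a relative?

The class is defined by the bonds that form, break and change their bond order (C9-O2 forms, C9-N3 breaks, and O2-N3 and C4-N3 change their bond order), by one reactant molecule and by the RGD1 data set, computed anew at B3LYP-D3(BJ)/def2-SVP; nothing else is shared by rule. The numbers of the class are counted over the 47 reactions of this class from the RGD1 data set that we have computed anew, each with a path of our own that joins its two ends.

Before you hear an energy, the convention: energies are given in electronic energy at ωB97M-V/def2-TZVP//B3LYP-D3(BJ)/def2-SVP in the gas phase, unless something else is named, and a barrier is counted from the minimum at the reactant end of the path. With that settled, the collection of relatives has a median barrier of the class of 27.2 kcal/mol in electronic energy above the minimum at the reactant end of the path. That number is the anchor, and it is not this reaction's barrier. Towards the bottom of the spread you find a 10th-percentile barrier of the class of 18.2 kcal/mol. The reaction energies come with a median reaction energy of the class of -24.0 kcal/mol in electronic energy.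

Now to our own molecule. What does the card say when this reaction is taken out of the count? Here is the result: the class card's estimate of 26.9 kcal/mol for the barrier in electronic energy above the minimum at the reactant end of the path at ωB97M-V/def2-TZVP//B3LYP-D3(BJ)/def2-SVP in the gas phase, made without this reaction, came out 44.9 kcal/mol too low. How good is such a card when it is tested on its own entries? That test yields a mean absolute error of 8.0 kcal/mol for the card's own estimate of the barrier in electronic energy (the median of the other members), each member left out in turn.

Then comes the case itself. For the shift of C9 from N3 to O2, the saddle point on the path means a barrier of 71.8 kcal/mol in electronic energy above the minimum at the reactant end of the path at ωB97M-V/def2-TZVP//B3LYP-D3(BJ)/def2-SVP in the gas phase. And across the whole path? The ring enlargement comes with a reaction energy of -15.0 kcal/mol in electronic energy between the minima at the two ends of the path at ωB97M-V/def2-TZVP//B3LYP-D3(BJ)/def2-SVP in the gas phase.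

What remains is the geometry. How long is the breaking bond among the relatives? They show a median C9-N3 length of 1.59 Å at the transition states of the class, framed by a 10th-percentile C9-N3 length of 1.53 Å and a 90th-percentile C9-N3 length of 1.99 Å. What did the card offer for our two bonds? For the new bond, the class card's estimate of 1.71 Å for C9-O2 at the transition state, made without this reaction, came out 0.05 Å too long. For the old one, the class card's estimate of 1.59 Å for C9-N3 at the transition state, made without this reaction, came out 0.02 Å too short. As to where the saddle point lies along the path, the transition state is central. And the optimised saddle point of this reaction has 1.66 Å for C9-O2 and 1.61 Å for C9-N3 at the transition state.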